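`C[S@:6](=[O:5])[C:1](C)(C)[CH2:3]C1CCC1`

Which bonds change in this step, and which molecules stand on each side of it? A methyl group and O5 sit on S6, two methyl groups sit on C1, and a cyclobutyl group sits on C3, in the step `C[S@:6](=[O:5])[C:1](C)(C)[CH2:3]C1CCC1>>C[S:6][OH:5].C[C:1](C)=[CH:3]C1CCC1`. The step drawn here, read from left to right, is a sulfoxide syn elimination. The left side holds one molecule. In it, C1 carries S6, C3 and the two methyl groups, with no hydrogen on it. C3 is a methylene carbon, and H3 is one of its two hydrogens. S6 has a defined configuration as drawn. The right side holds two molecules. The first, `C[S:6][OH:5]`, is methanesulfenic acid: S6 has two neighbours, the methyl carbon and O5, and O5 now bears the former H3. The second, `C[C:1](C)=[CH:3]C1CCC1`, is an alkene, with the two methyl groups on C1 and the cyclobutyl group and one hydrogen on C3. H3-O5 is the new bond. H3-C3 breaks, as H3 passes from C3 to O5. C1-S6 breaks as well. C3-C1 rises to a double bond. The sulfur-oxygen bond is drawn double on the left and single on the right. The comparison is of electronic energies in the gas phase; the geometries come from B3LYP-D3(BJ)/def2-SVP and stay the same at both levels; a reaction energy is the difference between the separate, relaxed molecules of the two sides. The reaction energy of this step is 15.8 kcal/mol at M06-2X/def2-TZVP, 17.4 kcal/mol at ωB97M-V/def2-TZVP; the shift is +1.6 kcal/mol. Within the class, over 121 counted steps, shifts run from +1.5 kcal/mol to +2.4 kcal/mol in eight cases of ten, with a median of +1.9 kcal/mol; this step is not among those counted; it lies inside that span. For a further step in this class, add 1.9 kcal/mol to its reaction energy at M06-2X/def2-TZVP to estimate the one at ωB97M-V/def2-TZVP, usually to within 0.5 kcal/mol, as far as that span reaches from the median; the margin tells how well the one level can stand in for the other in this class, not how accurate either is. On this step: 15.8 kcal/mol plus 1.9 kcal/mol gives 17.7 kcal/mol; the calculation at ωB97M-V/def2-TZVP has 17.4 kcal/mol, 0.3 kcal/mol away, inside the margin; the rule aside, 1.6 kcal/mol separates the value at M06-2X/def2-TZVP from the value at ωB97M-V/def2-TZVP.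

How often such an estimate holds was counted on some computed cases of the class; for further cases it may hold less often.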